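The bonds to make in `Fc1ccc([N:3]=[N+:5]=[N-:4])cc1.O=C1OC(=O)[CH:2]=[CH:9]1>>O=C1OC(=O)[C@H:2]2[N:4]=[N:5][N:3](c3ccc(F)cc3)[C@@H:9]12` are N3-C9 and N4-C2, and you can read both straight off the labels. And what has to break? As drawn, no bond goes outright: C9-C2 drops to a single bond, and N3-N5 drops to a single bond.

Now look at the atoms. N3 carries the benzene ring with its fluorine, N5 is the middle nitrogen with the formal plus charge, and N4 is the end nitrogen with the formal minus charge. C2 and C9 are the two alkene carbons of the other molecule, and they sit in a five-membered ring with two carbonyl groups and a ring oxygen.

As drawn, from left to right, this step is a 1,3-dipolar cycloaddition of an azide to an alkene.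

At the saddle point the reacting atoms N3, N5, N4, C2 and C9 form a ring of five atoms. That saddle point and the minima on both sides were optimised at B3LYP-D3(BJ)/def2-SVP in the gas phase, and each of the other levels here is a single point on those geometries. So what do you want to ask? How high is the barrier, what is the reaction energy, and how far do those numbers differ from level to level?

Unless something else is named, barriers are counted from the separated molecules and given in electronic energy, in the gas phase, at B3LYP-D3(BJ)/def2-SVP.

Begin with the level of the geometry, where the step costs a barrier of 10.1 kcal/mol in electronic energy above the separated molecules at B3LYP-D3(BJ)/def2-SVP in the gas phase. For the two sides of the reaction, the calculation gives a reaction energy of -22.2 kcal/mol in electronic energy between the separate, relaxed molecules of the two sides at B3LYP-D3(BJ)/def2-SVP in the gas phase.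

Which level has the same basis set as the optimisation? Here the step costs a barrier of 13.9 kcal/mol in electronic energy above the separated molecules at ωB97X-D/def2-SVP//B3LYP-D3(BJ)/def2-SVP in the gas phase. The two sides stand at a reaction energy of -28.8 kcal/mol in electronic energy between the separate, relaxed molecules of the two sides at ωB97X-D/def2-SVP//B3LYP-D3(BJ)/def2-SVP in the gas phase. And the shift? Set against B3LYP-D3(BJ)/def2-SVP, ωB97X-D/def2-SVP//B3LYP-D3(BJ)/def2-SVP raises the barrier, counted from the separated molecules, by 3.8 kcal/mol; both barriers are in electronic energy in the gas phase.

Now for the other basis set, which three levels share. The saddle point now lies at a barrier of 13.0 kcal/mol in electronic energy above the separated molecules at PBE0-D3(BJ)/def2-TZVP//B3LYP-D3(BJ)/def2-SVP in the gas phase. Its companion number for the two sides is a reaction energy of -24.0 kcal/mol in electronic energy between the separate, relaxed molecules of the two sides at PBE0-D3(BJ)/def2-TZVP//B3LYP-D3(BJ)/def2-SVP in the gas phase. How far is that barrier from the one you began with? Set against B3LYP-D3(BJ)/def2-SVP, PBE0-D3(BJ)/def2-TZVP//B3LYP-D3(BJ)/def2-SVP raises the barrier, counted from the separated molecules, by 2.9 kcal/mol; both barriers are in electronic energy in the gas phase.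

And the next single point? This one yields a barrier of 18.7 kcal/mol in electronic energy above the separated molecules at M06-2X/def2-TZVP//B3LYP-D3(BJ)/def2-SVP in the gas phase. Beside it stands a reaction energy of -20.5 kcal/mol in electronic energy between the separate, relaxed molecules of the two sides at M06-2X/def2-TZVP//B3LYP-D3(BJ)/def2-SVP in the gas phase. Here is the shift once more. Set against B3LYP-D3(BJ)/def2-SVP, M06-2X/def2-TZVP//B3LYP-D3(BJ)/def2-SVP raises the barrier, counted from the separated molecules, by 8.6 kcal/mol; both barriers are in electronic energy in the gas phase.

One level remains. On the same structures you get a barrier of 15.8 kcal/mol in electronic energy above the separated molecules at ωB97M-V/def2-TZVP//B3LYP-D3(BJ)/def2-SVP in the gas phase. For the two sides there is a reaction energy of -24.2 kcal/mol in electronic energy between the separate, relaxed molecules of the two sides at ωB97M-V/def2-TZVP//B3LYP-D3(BJ)/def2-SVP in the gas phase. And the last shift? Set against B3LYP-D3(BJ)/def2-SVP, ωB97M-V/def2-TZVP//B3LYP-D3(BJ)/def2-SVP raises the barrier, counted from the separated molecules, by 5.7 kcal/mol; both barriers are in electronic energy in the gas phase.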